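`C[C:3]1=[CH:8][S:4][C@H:7]1F>>C/[C:3]([CH:8]=[S:4])=[CH:7]\F`

`CC(C)O[C@@H:7]1[C:3](C)=[CH:8][S:4]1>>CC(C)O/[CH:7]=[C:3](\C)[CH:8]=[S:4]`

The two reactions drawn here belong to one class: read from left to right, each is a four-electron ring opening of a 2H-thiete.

The single change between the two structures is the group on C7: the fluoro member bears a fluorine atom there, and the isopropoxy member bears an isopropoxy group attached through its oxygen. Each reactant is a four-membered ring of C3, C8, S4 and C7, with a double bond between C3 and C8, a methyl group on C3, and one hydrogen on each of C8 and C7. In both members S4-C7 breaks, and no new bond forms between atoms that were apart. S4-C8 rises to a double bond, C3-C7 rises to a double bond, and C8-C3 drops to a single bond. The varied group stands directly on one end of the breaking bond. Each product is an open chain: C3 carries the methyl group and is double-bonded to C7, and C8 is a thioaldehyde carbon at the chain's end, double-bonded to S4.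

No lower barrier is named where the two lie within 1.0 kcal/mol; a barrier means, for both members, the height above the reactant at its lowest located minimum; the barriers are given in electronic energy, all of them at B3LYP-D3(BJ)/def2-SVP; both media use one set of geometries, optimised in the gas phase. The fluoro member's barrier stands at 16.3 kcal/mol and the isopropoxy member's at 8.8 kcal/mol in the gas phase, a gap of 7.5 kcal/mol with the isopropoxy member as the lower. In a conductor-like polarizable continuum model of acetonitrile, the fluoro member has a barrier of 15.9 kcal/mol and the isopropoxy member one of 6.4 kcal/mol; between the two lies a gap of 9.5 kcal/mol, the isopropoxy member being the lower. The change from the gas phase to the conductor-like model of acetonitrile moves the fluoro member's barrier by -0.4 kcal/mol and the isopropoxy member's by -2.4 kcal/mol; with its sign, as the isopropoxy member's barrier less the fluoro member's, the gap reads -7.5 kcal/mol and then -9.5 kcal/mol: a move of 2.0 kcal/mol. For the 114 pairs counted in this class, which 91 reactions make up, by size, the median move is 1.2 kcal/mol for a barrier and 0.4 kcal/mol for a gap, and eight gaps of ten move by 0.9 kcal/mol or less; the order that is called in the gas phase, in 72 pairs, stands in the conductor-like model of acetonitrile in 67, is turned round in none and is too close to call in 5; this pair is one of those counted. As for a further pair of this class, the gap in the conductor-like model of acetonitrile is usually found within 0.9 kcal/mol of the gap in the gas phase; a single barrier is another matter: its median move, 1.2 kcal/mol, is at least twice the gap's, 0.4 kcal/mol; how true the continuum model is lies outside these numbers. This pair's gap moves by 2.0 kcal/mol, beyond the allowance of 0.9 kcal/mol; the isopropoxy member has the lower barrier in the gas phase and in the conductor-like model of acetonitrile alike: the order holds.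

How often such an estimate holds was counted on some computed cases of the class; for further cases it may hold less often.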